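Which bonds change in the step `C[C:5](=O)[O:1]/[CH:8]=[N:2]/c1ccc(F)cc1>>C[C:5](=O)[N:2](c1ccc(F)cc1)[CH:8]=[O:1]`, and how high is its barrier in two kinds of calculation? C5 is the carbonyl carbon of an acetyl group: it carries a methyl group and a carbonyl oxygen, and its remaining single bond goes to O1. O1 is a bridging oxygen, bound to C5 and to C8. C8 carries one hydrogen, a single bond to O1 and a double bond to N2. N2 has C8 as one neighbour and, as the other, a phenyl ring with a fluorine atom para to the nitrogen. The step drawn here, read from left to right, is a Mumm rearrangement.

The reactant is an open chain running from the acetyl group through O1, C8 and N2 to that phenyl ring, which is its one ring. The product is an isomer of it: one molecule goes in, one comes out, and nothing is added or lost. One bond forms and one breaks. N2-C5 forms, and this new bond joins the nitrogen to the acetyl carbon. O1-C5 breaks, and the acetyl group is lost from the oxygen. C8-O1 rises to a double bond, and C8-N2 drops to a single bond. In `C[C:5](=O)[N:2]([CH:8]=[O:1])c1ccc(F)cc1` N2 bears three carbon substituents: the acetyl group at C5, a formyl group at C8, and the phenyl ring. O1 is now the carbonyl oxygen of that formyl group, and C8 still carries its hydrogen. The methyl group, the fluorine atom and the bond from N2 to the phenyl ring stay as drawn in both structures.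

On geometries from B3LYP-D3(BJ)/def2-SVP throughout: electronic energies in the gas phase, with barriers from the reactant at its lowest located minimum. The barrier of this step: 27.7 kcal/mol at M06-2X/def2-TZVP; 25.0 kcal/mol at ωB97M-V/def2-TZVP; the move, -2.7 kcal/mol. The 110 steps of its class computed alike show -2.6 kcal/mol in the median for that change, eight of ten between -2.9 kcal/mol and -2.1 kcal/mol: this step lies inside that span. In eight of ten or more of these steps the class's median, added to the barrier at M06-2X/def2-TZVP, gave the barrier at ωB97M-V/def2-TZVP to within 0.5 kcal/mol: on a next step of the class computed alike allow for that much. For this step too the sum came within the allowance: 25.1 kcal/mol, 0.1 kcal/mol from its barrier at ωB97M-V/def2-TZVP; with nothing added the two barriers lie 2.7 kcal/mol apart; this step is one of the 110 steps counted.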